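Which groups sit at the reacting atoms? In `CO[C:3]#[CH:7]` the two carbons of the triple bond carry different ends: C3 bears a methoxy group, bonded through its oxygen, and C7 bears one hydrogen. In `CCO[BH:1]OCC` the boron atom B1 has three neighbours: two oxygens, each carrying an ethyl group, and the hydrogen H1, the one hydrogen on boron. Neither molecule holds a ring.

What does the step do as drawn? The whole reaction reads `CO[C:3]#[CH:7].CCO[BH:1]OCC>>CCO[B:1](OCC)/[CH:7]=[CH:3]/OC`.

As drawn, from left to right, this step is a hydroboration of an alkyne by a free monomeric borane, boron and hydrogen adding to one side over four centres.

Which bonds change, and between which atoms? Two bonds form and one breaks. C7-B1 forms at the carbon that carries a hydrogen and no oxygen. C3-H1 forms at the carbon that carries the methoxy group. B1-H1 breaks.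

What is new in the product? In `CCO[B:1](/[CH:7]=[CH:3]/OC)OCC`, C7-C3 is a double bond, with boron on C7 and the methoxy group on C3 drawn trans across it. Each of these two carbons now bears one hydrogen, and B1 bears two oxygens and C7.

The two barriers told here count from the separated molecules; in this class two molecules meet at the saddle point; all at B3LYP-D3(BJ)/def2-SVP, geometries and harmonic frequencies too, as ideal gases at 298.15 K and 1 atm each. A free energy of activation holds more than the electronic barrier: the changes in zero-point energy and thermal enthalpy, and the entropy change times minus the temperature. This step has an electronic barrier of 24.0 kcal/mol; in free energy it stands at 36.6 kcal/mol: a correction of +12.6 kcal/mol. +13.2 kcal/mol is the entropy term by itself: where two molecules moved and turned freely, one unit does so at the saddle point, and the rest has become vibration. +13.5 kcal/mol is the median correction over 76 of the class's steps, and +10.9 kcal/mol to +14.5 kcal/mol holds four in five of them; the step told here lies inside that range. A margin of 2.6 kcal/mol around the electronic barrier plus 13.5 kcal/mol took in at least four in five of these steps: keep it for a further step. On this step the rule predicts 37.5 kcal/mol, the calculation finds 36.6 kcal/mol, 0.9 kcal/mol away, inside the margin.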